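Which groups sit on or next to the reacting atoms? The reaction as drawn is `F[C:7]([CH:4]=[C:10]=[O:8])=[O:9].C[C:2]#[CH:6]>>C[c:2]1[c:10](=[O:8])[cH:4][c:7](F)[o:9][cH:6]1`. The step drawn here, read from left to right, is a [4+2] cycloaddition of an alpha-oxoketene with an alkyne to a 4H-pyran-4-one.

In the oxoketene, C7 carries the fluorine and is double-bonded to O9. C7 is joined to C4, which bears one hydrogen. C10, the ketene carbon, carries O8. The alkyne is propyne: C2 bears the methyl group and C6 bears one hydrogen.

Which bonds change? Two bonds form: O9-C6 and C10-C2. The triple bond C6-C2 drops to a double bond. C4-C10 drops to a single bond, O9-C7 drops to a single bond, and C7-C4 rises to a double bond.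

What does the product carry? Its six-membered ring holds O9 between C6 and C7, the fluorine on C7, and the methyl group on C2, beside the carbonyl carbon C10.

Every structure stays as optimised in the gas phase; a solvent model changes the energy alone; every barrier here is an electronic energy at B3LYP-D3(BJ)/def2-SVP; barriers are heights above the separated molecules.

This step's barrier is 17.5 kcal/mol in the gas phase and 19.2 kcal/mol in a conductor-like polarizable continuum model of toluene: the change of medium shifts the barrier by +1.7 kcal/mol.

In the class as counted, 277 steps, this change of medium moves the barrier by +1.4 kcal/mol in the median; +0.8 kcal/mol to +1.8 kcal/mol covers eight of ten steps; this step is one of the counted; it lies within that span.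

Turning to a further step of this class, the class's rule gives that step's barrier in the conductor-like model of toluene as the one in the gas phase plus 1.4 kcal/mol; the margin on that is 0.6 kcal/mol (so far does the span reach from its median); the margin is as wide as the shift scatters in the class and says nothing of a model's accuracy.

Worked through for this step, 17.5 kcal/mol plus 1.4 kcal/mol equals 18.9 kcal/mol; the calculation in the conductor-like model of toluene gives 19.2 kcal/mol; the gap, 0.3 kcal/mol, lies inside the margin; with nothing added the gap would be 1.7 kcal/mol. With the geometries unchanged, a better level, ωB97M-V/def2-TZVP, gives this step a gas-phase barrier of 25.7 kcal/mol.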